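`C[Si](C)(C)C[N+:2]([CH-:7][CH:8]=[CH2:4])=[CH2:6]`

A trimethylsilylmethyl group stands on N2 in the step `C[Si](C)(C)C[N+:2]([CH-:7][CH:8]=[CH2:4])=[CH2:6]>>C[Si](C)(C)C[N:2]1[CH:7]=[CH:8][CH2:4][CH2:6]1`, and N2 links C6 and C7 of the reacting chain. As drawn, from left to right, this step is a 1,5-electrocyclisation of a C-vinyl azomethine ylide.

The reactant is neutral overall and carries two formal charges: a positive charge on N2 and a negative charge on C7. N2 bears three substituents: the methylene carbon of the trimethylsilylmethyl group, the methylene end C6, bound to N2 by a double bond, and C7, bound to N2 by a single bond. C7 has one hydrogen and a single bond to C8. C8 also has one hydrogen and a double bond to C4, a terminal methylene carbon, and these two carbons make up the vinyl group on C7. The reacting atoms therefore form an open chain that runs C6, N2, C7, C8, C4. Both ends of this chain are methylene carbons with two hydrogens each, and neither bears a further substituent. The silicon atom stands one carbon away from N2 and carries three methyl groups; none of its bonds changes.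

As drawn, four bonds change. C6-C4 forms. N2-C6 drops to a single bond, and C8-C4 drops to a single bond. C7-C8 rises to a double bond. N2-C7 is drawn as a single bond on both sides. The product has no formal charges and contains a new five-membered ring of N2, C7, C8, C4 and C6. In this ring, C7 and C8 are alkene carbons with one hydrogen each, C4 and C6 are methylene carbons, and N2 is a neutral amine nitrogen that keeps the trimethylsilylmethyl group.

Geometries from B3LYP-D3(BJ)/def2-SVP; on them electronic energies in the gas phase, barriers from the reactant at its lowest located minimum. Between B3LYP-D3(BJ)/def2-SVP and ωB97M-V/def2-TZVP this step's barrier moves by -1.1 kcal/mol: from 12.1 kcal/mol to 11.0 kcal/mol. The class's own record, 93 steps computed alike: a median move of -1.6 kcal/mol, eight of ten from -1.9 kcal/mol to -0.6 kcal/mol: this step lies inside that span. In eight of ten or more of these steps the class's median, added to the barrier at B3LYP-D3(BJ)/def2-SVP, gave the barrier at ωB97M-V/def2-TZVP to within 1.0 kcal/mol: on a next step of the class computed alike allow for that much. For this step too the sum came within the allowance: 10.5 kcal/mol, 0.5 kcal/mol from its barrier at ωB97M-V/def2-TZVP; without the median added the miss is 1.1 kcal/mol; this step is one of the 93 steps counted.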